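`[N-:9]=[N+:8]=[O:2].O=[N+]([O-])[C:1]1=[CH:6]CCCC1`

Five atoms make up the ring I have to follow: O2, N8, N9, C6 and C1, in that order around it. Three of them come from one molecule, two from the other. I write the reaction down as `[N-:9]=[N+:8]=[O:2].O=[N+]([O-])[C:1]1=[CH:6]CCCC1>>O=[N+]([O-])[C@:1]12CCCC[C@H:6]1[N:9]=[N:8][O:2]2`.

As drawn, from left to right, this step is a 1,3-dipolar cycloaddition of nitrous oxide to an alkene.

I take the left side apart. `[N-:9]=[N+:8]=[O:2]` is a chain of three atoms, with the negative charge drawn on N9 and the positive charge on N8. O2 stands at the other end of the chain, double-bonded to N8. `O=[N+]([O-])[C:1]1=[CH:6]CCCC1` is a ring of six carbons. C1 carries the nitro group, C6 carries one hydrogen, and the two are joined by a double bond. Good. Now the right side. `O=[N+]([O-])[C@:1]12CCCC[C@H:6]1[N:9]=[N:8][O:2]2` has two rings that share C1 and C6: the old ring of six and a new ring of five. Two bonds form, O2-C1 and N9-C6. C1-C6 drops to a single bond. O2-N8 drops to a single bond. The nitro group stays on C1.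

That is my map of the bonds. What remains open is how the path runs, and I need my terms for that. Here the level is B3LYP-D3(BJ)/def2-SVP in the gas phase, energies are told in electronic energy and a barrier is measured from the complex of the two partners, save where something else is named. Also, charges are IAO charges and bond orders are Wiberg bond orders in the IAO basis.

I start with the two new bonds, O2-C1 and N9-C6. 26% of the way along the stretch of the path in which the bonds change, the electronic energy at B3LYP-D3(BJ)/def2-SVP in the gas phase lies 28.2 kcal/mol above the complex of the two partners; O2-C1 measures 2.22 Å (bond order 0.16), N9-C6 measures 2.12 Å (0.25).

Next I want the top of the climb. Where does the transition state lie? The transition state is reached at 44% of the stretch of the path in which the bonds change. How high does it stand? In the calculation I find a barrier of 32.3 kcal/mol at B3LYP-D3(BJ)/def2-SVP in the gas phase, in electronic energy, above the complex of the two partners. Beside it I place a barrier of 35.7 kcal/mol at ωB97M-V/def2-TZVP//B3LYP-D3(BJ)/def2-SVP in the gas phase, in electronic energy, above the complex of the two partners.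

How far have the bond changes come at that point? Judged by how far the bond changes have come at the transition state, 41% on average (under 40% early, over 60% late), the transition state is central; the per cent of the stretch says where it lies on the way, which is another measure. Which of the two new bonds has come further there? At the transition state, N9-C6 is further along than O2-C1.

Do the two bonds change together, or one after the other? Along the path O2-C1 lags behind N9-C6. Along the path the bonds change in one stage. I pin that down bond by bond. N9-C6 has made half of its change by 43% of the stretch of the path in which the bonds change. Then O2-C1 has made half of its change by 61% of that stretch.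

I go on along the path and look again at O2-C1 and N9-C6. 77% of the way along the stretch of the path in which the bonds change, the electronic energy at B3LYP-D3(BJ)/def2-SVP in the gas phase lies 18.9 kcal/mol above the complex of the two partners; O2-C1 measures 1.74 Å (bond order 0.69), N9-C6 measures 1.60 Å (0.87).

The point at 77% of that stretch is not the path's end: its energy stands 19.5 kcal/mol above the minimum at the product end of the path. The whole step comes out with a reaction energy of -0.6 kcal/mol at B3LYP-D3(BJ)/def2-SVP in the gas phase, in electronic energy, between the minima at the two ends of the path. With the geometries unchanged, a better level, ωB97M-V/def2-TZVP, gives this step a reaction energy of -7.7 kcal/mol.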